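Look first at what sits on the reacting atoms in `c1coc([C@@H:4]([O:7][CH:1]=[CH2:6])[CH:9]=[CH2:2])n1`. C4 carries three things: the oxygen O7, the vinyl group made of C9 and C2, and an oxazole ring. O7 in turn bears a second vinyl group, C1 and C6. What must happen to reach `c1coc(/[CH:4]=[CH:9]/[CH2:2][CH2:6][CH:1]=[O:7])n1`? C6-C2 forms and O7-C4 breaks. C1-O7 rises to a double bond, and so does C4-C9. C6-C1 drops to a single bond, and C9-C2 does likewise. The reacting atoms form a ring of six atoms at the transition state, in the boat shape.

How high would you put the climb from the structures alone? The forecaster reasoned that the oxazole ring on C4 should ease the breaking of the bond to oxygen, since the developing double bond at C4 would gain conjugation with the ring. The forecaster thought that a boat should cost something over a chair, and it reasoned that the ring could keep its conjugation and soften that penalty. For the reaction energy, the forecaster argued that trading an enol ether for a strong carbonyl group, with the new alkene conjugated to the ring, should release energy.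

Now you need a convention: the level is ωB97M-V/def2-TZVP//B3LYP-D3(BJ)/def2-SVP in the gas phase and the energies are given in electronic energy, unless something else is named; a barrier is counted from the reactant at its lowest located minimum. For this saddle point the calculation gives a 34.1 kcal/mol barrier in electronic energy above the reactant at its lowest located minimum at ωB97M-V/def2-TZVP//B3LYP-D3(BJ)/def2-SVP in the gas phase. On the height of the climb, the blind forecast of 30.0 kcal/mol for the barrier in electronic energy above the reactant at its lowest located minimum at ωB97M-V/def2-TZVP//B3LYP-D3(BJ)/def2-SVP in the gas phase was 4.1 kcal/mol too low. The two sides are separated by a reaction energy in electronic energy between the separate, relaxed molecules of the two sides at ωB97M-V/def2-TZVP//B3LYP-D3(BJ)/def2-SVP in the gas phase that comes to -22.6 kcal/mol. The blind forecast of -20.0 kcal/mol for the reaction energy in electronic energy between the separate, relaxed molecules of the two sides at ωB97M-V/def2-TZVP//B3LYP-D3(BJ)/def2-SVP in the gas phase was 2.6 kcal/mol too high.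

Is that the only barrier you can quote? There are others. Zero-point energy is the vibrational energy that a molecule keeps even in its lowest vibrational state. Adding it leaves you with a 32.5 kcal/mol barrier in electronic energy with zero-point energy above the reactant at its lowest located minimum at ωB97M-V/def2-TZVP//B3LYP-D3(BJ)/def2-SVP in the gas phase. Next comes a 32.3 kcal/mol barrier in enthalpy above the reactant at its lowest located minimum at ωB97M-V/def2-TZVP//B3LYP-D3(BJ)/def2-SVP in the gas phase. After that you meet a 33.3 kcal/mol barrier in free energy (harmonic, 1 atm) above the reactant at its lowest located minimum at ωB97M-V/def2-TZVP//B3LYP-D3(BJ)/def2-SVP in the gas phase. With the low modes treated differently, you have a 33.0 kcal/mol barrier in free energy (low modes after Grimme, 1 atm) above the reactant at its lowest located minimum at ωB97M-V/def2-TZVP//B3LYP-D3(BJ)/def2-SVP in the gas phase. The other standard state leaves a 33.0 kcal/mol barrier in free energy (low modes after Grimme, 1 M) above the reactant at its lowest located minimum at ωB97M-V/def2-TZVP//B3LYP-D3(BJ)/def2-SVP in the gas phase.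

What do other levels say on the same geometries? Side by side, the barrier in electronic energy above the reactant at its lowest located minimum in the gas phase, always with the saddle point and the minima on both sides as optimised at B3LYP-D3(BJ)/def2-SVP, comes to 24.5 kcal/mol at B3LYP-D3(BJ)/def2-SVP, 23.6 kcal/mol at B3LYP-D3(BJ)/6-31G(d), 33.8 kcal/mol at ωB97X-D/def2-SVP and 34.1 kcal/mol at ωB97M-V/def2-TZVP. In particular, set against B3LYP-D3(BJ)/def2-SVP, ωB97X-D/def2-SVP//B3LYP-D3(BJ)/def2-SVP raises the barrier, counted from the reactant at its lowest located minimum, by 9.3 kcal/mol, both in electronic energy in the gas phase. And the basis set: set against B3LYP-D3(BJ)/def2-SVP, B3LYP-D3(BJ)/6-31G(d)//B3LYP-D3(BJ)/def2-SVP moves the barrier, counted from the reactant at its lowest located minimum, by 0.9 kcal/mol, which counts as about the same, both in electronic energy in the gas phase.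

The medium is left. For toluene, going from the gas phase to the SMD (solvation model based on density) continuum model of toluene at B3LYP-D3(BJ)/def2-SVP, in electronic energy, lowers the barrier, counted from the reactant at its lowest located minimum, by 1.2 kcal/mol. For acetonitrile, going from the gas phase to the SMD (solvation model based on density) continuum model of acetonitrile at B3LYP-D3(BJ)/def2-SVP, in electronic energy, lowers the barrier, counted from the reactant at its lowest located minimum, by 1.7 kcal/mol.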